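The bond that turns in each of these molecules links a benzene ring to a nitrogen-containing heteroaromatic ring. Compound P, `Cc1c[cH:3][c:9](-[n:8]2[n:4]cc(C(C)(C)C)[c:6]2[NH:2]C(=O)CN(C)C(=O)Nc2ccccc2C)[c:7]([CH3:5])c1`, holds its benzene ring at C9 on the ring nitrogen N8 of a pyrazole; that pyrazole carries a tert-butyl group on the carbon beside C6, and the amide nitrogen N2 leads into a chain ending in a urea and a methyl-substituted benzene ring. Compound Q, `Brc1c[cH:12][c:10](-[c:13]2[n:14]c3ncccn3[c:16]2NC2CCCCC2)[c:15]([CH3:11])c1`, joins C10 to C13 of an imidazole ring fused to a pyrimidine, with a cyclohexyl group on the amine nitrogen at C16. Both energies and geometries are those of OrbMol v2, which is a neural network potential. At both axes a benzene carbon forms one end of the bond, while the other end differs: a ring nitrogen, N8, in compound P and a ring carbon, C13, in compound Q. The step, each time, is a biaryl-type turn through the plane. On the benzene ring, the position opposite the axis holds a further methyl group in compound P and a bromine atom in compound Q.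

Around N8-C9 of compound P, C6 bears a nitrogen substituent, N4 is bare, C7 bears a methyl group and C3 bears a hydrogen. At the top C6 of compound P faces C3 and N4 faces C7. At the outset the angle between the two ring planes of compound P is about 65°, at the top 7°, at the finish about 60°. At the top the torsion angle C6-N8-C9-C7 of compound P comes to -174°. In the contacts that follow, H3 is the hydrogen on C3 and H5 belongs to the methyl group on C7. At the top, where C6 of compound P meets C3, N2···H3 is down to 2.22 Å. On the edge where N4 of compound P faces C7, the closest contact at the top is N4···H5 at 2.48 Å. At the top the angle N4-N8-C9 of compound P comes to 119°; it is 122° at the outset and 121° at the finish. At the top N8-C9 of compound P comes to 1.44 Å; it is 1.43 Å at the outset and 1.43 Å at the finish. Counting starts at the starting minimum, in gas-phase electronic energy. The turn requires a barrier of 11.7 kcal/mol for compound P and leaves a return barrier of compound P of 10.2 kcal/mol. Each barrier comes from one starting conformer only. The end of compound P lies 1.5 kcal/mol above the start. The potential imitates ωB97M-V in def2-TZVPD.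

Next to the axis of compound Q, C16 bears a nitrogen substituent, N14 is bare, C15 bears a methyl group and C12 bears a hydrogen. In the flat form of compound Q C15 lines up with N14, and C12 with C16. The same pairing of edges holds in both molecules, with the methyl-bearing carbon meeting the bare ring nitrogen. At the top the twist of one ring against the other of compound Q comes to 3°; it is about 55° at the outset and about 70° at the finish. Here H11 belongs to the methyl group on C15. Where C15 of compound Q passes N14, H11···N14 closes to 2.52 Å at the top. The turn involves a climb of 4.8 kcal/mol to the saddle point for compound Q. The step of compound Q ends 2.1 kcal/mol above its start. Each molecule has a single located saddle point here, and more may exist. Both saddle points are set side by side on this common pairing of edges. From compound Q to compound P the barrier goes up by 6.9 kcal/mol. Compound P carries the tert-butyl group and the urea chain, whereas compound Q carries the fused pyrimidine, the cyclohexyl group and the bromine atom. These molecules differ in more than the groups next to the axis.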